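`c1ccc(-c2cn[c:4]([NH:8][C:2]([c:1]3cnc[o:5]3)=[O:3])[cH:7]c2)cc1`

Every bond stays in place on both sides of this step, with the phenyl group still on the pyridine ring and the oxazole ring still on C2. What does it cost to turn this amide over? Here is the molecule. `c1ccc(-c2cn[c:4]([NH:8][C:2]([c:1]3cnc[o:5]3)=[O:3])[cH:7]c2)cc1` Look first at C2-N8, the moving part, which joins the carbonyl carbon to the amide nitrogen. What happens here is a rotation about the carbon-nitrogen bond of an N-aryl amide. N8 carries H8 and the pyridine ring through C4, while C2 carries O3 and the oxazole ring through C1. Geometries and energies were computed with OrbMol v2, a neural network potential.

Given only the drawing and the motion, the forecaster judged the starting form especially comfortable, with the ring carbon-hydrogen at C7 touching O3, the whole unit flat, and H8 leaning toward the oxazole for a weak attraction. In the final form it saw the pyridine ring pushed against the oxazole ring and forced out of plane, with those weak contacts lost, and it placed that form above the starting form. At the top of the barrier, it reasoned, the nitrogen lone pair left the carbonyl. The aryl group already competed for that lone pair, and the electron-poor pyridine could partly accept it, which lowered the barrier relative to an alkyl amide. The electron-poor oxazole acyl group raised it a little, and the extra comfort of the starting form added a bit more. It also judged that the axis bond would lose its partial double character and stretch, leaving a slightly pyramidal nitrogen.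

Now turn to the calculation. In the starting form C4 stands on the side of O3, and in the final form H8 does. The zero is the starting minimum, the scale gas-phase electronic energy. The answer to your question is a climb of 17.3 kcal/mol to the saddle point. Only one starting conformer was followed. On the barrier the forecaster said 16.5 kcal/mol, which is 0.8 kcal/mol too low. The step ends 7.2 kcal/mol above its start. For end minus start the guess was 5.5 kcal/mol, 1.7 kcal/mol too low. The final form faces a barrier of 10.1 kcal/mol for the way back.

What happens at the axis? In the starting form C2-N8 is 1.36 Å, at the top of the barrier 1.43 Å, in the final form 1.37 Å. On the axis at the saddle point the forecaster said 1.44 Å, which is 0.01 Å too long. At the top of the barrier the angle sum at N8 comes to about 345°; it is 360° in the starting form and 360° in the final form. At the top of the barrier C2-O3 comes to 1.20 Å; it is 1.22 Å in the starting form and 1.21 Å in the final form. C2-C1 reads 1.46 Å at the top of the barrier, against 1.48 Å in the starting form and 1.48 Å in the final form.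

Which way does the turn go? The torsion O3-C2-N8-H8 is about 180° in the starting form, 69° at the top of the barrier and about 15° in the final form. The torsion angle O3-C2-N8-C4 reads -65° at the top of the barrier, against about 0° in the starting form and about -160° in the final form. At the top of the barrier both groups on N8 lean toward O3, one on each face of the carbonyl plane. Only one of the two ways over the top was computed. The distance H8···O5 moves from 2.3 Å through 3.4 Å at the top of the barrier to 3.8 Å. The twist about N8-C4 (zero when flat) is about 0° in the starting form, about 30° at the top of the barrier and about 25° in the final form. The potential's training target was ωB97M-V/def2-TZVPD, which it reproduces approximately.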